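Both reactions join the same partner, `CCC#[N+][N-]C`, to a terminal alkyne. One alkyne is `[CH:9]#[C:7]C(C)(C)C`, the other `[CH:9]#[C:7]c1ccc(F)cc1`, and the whole change between them is the group on C7. The tert-butyl member is drawn as `CC[C:5]#[N+:6][N-:8]C.CC(C)(C)[C:7]#[CH:9]>>CC[c:5]1[n:6][n:8](C)[c:7](C(C)(C)C)[cH:9]1`. C5 carries an ethyl group, N8 a methyl group, and C9 a hydrogen. C7 takes on a new bond, so the varied group sits directly on a reacting atom. Two bonds form, C5-C9 and N8-C7, and the product has a pyrazole ring of five atoms.

What should a 4-fluorophenyl group do there, set against a tert-butyl group? The forecaster reasoned that the ring would lower the empty orbital of the alkyne and spread developing charge at the transition state. It thought the tert-butyl group would raise that orbital and offer no pi system for the charge. The forecaster expected that group to hinder the approach of C7 to the methyl-bearing N8 as well. Both effects should push the tert-butyl barrier up, so the 4-fluorophenyl alkyne should have the lower barrier by a clear margin.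

Energies are given in electronic energy at ωB97M-V/def2-TZVP//B3LYP-D3(BJ)/def2-SVP in the gas phase and a barrier is counted from the separated molecules, unless something else is named. The blind forecast that the 4-fluorophenyl member would have the lower barrier holds: the barrier in electronic energy above the separated molecules at ωB97M-V/def2-TZVP//B3LYP-D3(BJ)/def2-SVP in the gas phase for the 4-fluorophenyl member, 5.9 kcal/mol, is lower than that for the tert-butyl member, 8.6 kcal/mol. As for the margin, the blind forecast of 4.0 kcal/mol for the gap by which the 4-fluorophenyl member would lie below the other, both barriers taken in electronic energy above the separated molecules at ωB97M-V/def2-TZVP//B3LYP-D3(BJ)/def2-SVP in the gas phase, came out 1.3 kcal/mol too large, which counts as a hit.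

How far apart do the two barriers stand? In the calculation, the barrier in electronic energy above the separated molecules at ωB97M-V/def2-TZVP//B3LYP-D3(BJ)/def2-SVP in the gas phase of the 4-fluorophenyl member lies 2.7 kcal/mol below that of the tert-butyl member. Beside these barriers stands a second pair, and the barrier in electronic energy above the separated molecules at B3LYP-D3(BJ)/def2-SVP in the gas phase for the tert-butyl member, 4.6 kcal/mol, is higher than that for the 4-fluorophenyl member, 2.2 kcal/mol.

What do the two saddle points look like? The bond orders are of Wiberg's kind, in the IAO basis and the charges are IAO charges, at B3LYP-D3(BJ)/def2-SVP. The transition state is early in both members. The varied group stands on C7. The next bond to ask about is N8-C7. N8-C7 at the transition state of the tert-butyl member, 2.69 Å, is longer than that bond at the transition state of the 4-fluorophenyl member, 2.54 Å. C9 sits at the other end of the alkyne unit, and the remaining new bond is C5-C9. C5-C9 at the transition state of the tert-butyl member, 2.23 Å, is shorter than that bond at the transition state of the 4-fluorophenyl member, 2.33 Å.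

What charge sits on the atoms of those bonds? For the methyl-bearing nitrogen, the charge on N8 at the transition state of the tert-butyl member, -0.26 e, is more negative than that at the transition state of the 4-fluorophenyl member, -0.23 e. The terminal alkyne carbon shows -0.26 e on C9 at the transition state of the tert-butyl member, beside -0.24 e on C9 at the transition state of the 4-fluorophenyl member. The two members are about the same in the charge on C5 and the charge on C7, all at the transition state.

Where does the step end, once the pyrazole is closed? The reaction energy in electronic energy between the separate, relaxed molecules of the two sides at ωB97M-V/def2-TZVP//B3LYP-D3(BJ)/def2-SVP in the gas phase for the tert-butyl member, -110.3 kcal/mol, is higher than that for the 4-fluorophenyl member, -112.5 kcal/mol.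

And how does the C5-C9 distance at the transition state go with the barrier? In this pair the lower barrier in electronic energy above the separated molecules at ωB97M-V/def2-TZVP//B3LYP-D3(BJ)/def2-SVP in the gas phase goes with the longer C5-C9 distance at the transition state.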